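Study notes on one step. Start at the reactant end, where every bond is still as drawn: on one side `C1CCC([NH2+:5][BH3-:9])C1`, on the other `[CH2:7]=[O:4]`. The full step as drawn: `C1CCC([NH2+:5][BH3-:9])C1.[CH2:7]=[O:4]>>C1CCC([NH:5][BH2:9])C1.[CH3:7][OH:4]`. The two products are `BNC1CCCC1` and `CO`.

As drawn, from left to right, this step is a transfer of two hydrogens from an amine borane to a carbonyl group.

Go through the left-hand partner atom by atom. It has a five-membered carbon ring. That ring is joined to N5. N5 also carries H5, one further hydrogen and B9, and it has the formal positive charge. B9 has the formal negative charge and carries H9 along with two further hydrogens. In the other partner, C7 carries two hydrogens and a double bond to O4. On the right of the arrow, N5 and B9 are neutral as drawn, and the second product has the former H9 on C7 and the former H5 on O4.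

Now the bookkeeping. H9 goes from B9 to C7, and H5 goes from N5 to O4. The two hydrogens that move stand on the bonded pair B9 and N5, and they arrive on the bonded pair C7 and O4. Two bonds form, H9-C7 and H5-O4. Two break, B9-H9 and H5-N5. C7-O4 drops to a single bond.

Two conventions before any numbers. Energies are given in electronic energy at B3LYP-D3(BJ)/def2-SVP in the gas phase, unless something else is named, and a barrier is counted from the complex of the two partners. Also, the bond orders are of Wiberg's kind, in the IAO basis.

Look at H9, between B9 and C7, and at H5, between N5 and O4. 24% into the stretch of the path in which the bonds change, the electronic energy at B3LYP-D3(BJ)/def2-SVP in the gas phase stands at 5.8 kcal/mol above the complex of the two partners; H5-O4 is 1.59 Å long (bond order 0.13), H9-C7 is 1.68 Å long (0.19), H5-N5 is 1.05 Å long (0.76), B9-H9 is 1.26 Å long (0.75).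

Where does the transition state lie on the path? The transition state lies at 41% of the stretch of the path in which the bonds change.

How high does it stand? The calculation finds a barrier in electronic energy above the complex of the two partners at B3LYP-D3(BJ)/def2-SVP in the gas phase that comes to 7.6 kcal/mol. Beside it stands a barrier in electronic energy above the complex of the two partners at ωB97M-V/def2-TZVP//B3LYP-D3(BJ)/def2-SVP in the gas phase that comes to 11.4 kcal/mol.

How far have the bond changes come at the transition state? Judged by how far the bond changes have come at the transition state, 36% on average (under 40% early, over 60% late), the transition state is early; the per cent of the stretch says where it lies on the way, which is another measure. Along the path the bonds change in one stage.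

Back to H9 and H5, now with C7 and O4 in view. 73% into the stretch of the path in which the bonds change, the electronic energy at B3LYP-D3(BJ)/def2-SVP in the gas phase stands at 10.2 kcal/mol below the complex of the two partners; H5-O4 is 0.98 Å long (bond order 0.75), H9-C7 is 1.12 Å long (0.85), H5-N5 is 1.67 Å long (0.12), B9-H9 is 1.78 Å long (0.10).

At 73% of that stretch the path is not yet at its end: the energy there lies 10.7 kcal/mol above the minimum at the product end of the path. The step comes out with a -20.9 kcal/mol reaction energy in electronic energy between the minima at the two ends of the path at B3LYP-D3(BJ)/def2-SVP in the gas phase.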